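In `CCC[C@@H:5]([CH3:1])[Se@@:2](C)=[O:8]>>CCC[CH:5]=[CH2:1].C[Se:2][OH:8]`, the left side is one molecule, `CCC[C@@H:5]([CH3:1])[Se@@:2](C)=[O:8]`: its selenium atom Se2 carries a methyl group, the oxygen O8 by a double bond, and the carbon C5. C5 bears a propyl chain, one hydrogen and C1, a methyl carbon that holds H1 among its three hydrogens. As drawn, from left to right, this step is a selenoxide syn elimination. The right side is two molecules. One is the five-carbon alkene `CCC[CH:5]=[CH2:1]`. The other is `C[Se:2][OH:8]`, in which Se2 carries the methyl group and a single bond to O8. The new bond on the product side is H1-O8: H1 passes from C1 to O8. Gone are H1-C1 and C5-Se2, and C1-C5 rises to a double bond. C5 and Se2 are both drawn as stereocentres in the reactant; neither is one on the product side. One set of geometries, optimised at B3LYP-D3(BJ)/def2-SVP, serves both levels; electronic energies in the gas phase are used throughout; a reaction energy is the difference between the separate, relaxed molecules of the two sides. This step's reaction energy is 2.4 kcal/mol at M06-2X/def2-TZVP and 3.0 kcal/mol at ωB97M-V/def2-TZVP; the shift is +0.6 kcal/mol. Among the 99 steps counted for this class, the same change of level shifts the reaction energy by +1.0 kcal/mol in the median, by +0.6 kcal/mol to +1.4 kcal/mol in eight of ten; this step, one of those counted, lies at the lower end of that span. For a further step of this class, the class's rule gives its reaction energy at ωB97M-V/def2-TZVP as the one at M06-2X/def2-TZVP plus 1.0 kcal/mol, with a margin of 0.4 kcal/mol, as far as that span reaches from the median; that margin is on the change of level alone. For this step the rule yields 2.4 kcal/mol plus 1.0 kcal/mol, that is 3.4 kcal/mol, against 3.0 kcal/mol at ωB97M-V/def2-TZVP, a gap of 0.4 kcal/mol, inside the margin.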